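`CO[C:8]([CH:3]=[CH2:2])=[CH2:1].FC(F)[CH:7]=[O:9]`

Both reactions start from one diene, `CO[C:8]([CH:3]=[CH2:2])=[CH2:1]`. A methoxy group sits on the inner carbon C8, and the two open ends of the diene are C1 and C2, with C1 joined to C8 and C2 joined to C3. The partner carries a carbonyl group, C7 double-bonded to O9. In one member it is `FC(F)[CH:7]=[O:9]`, in the other `Clc1ccccc1[CH:7]=[O:9]`. The only difference between the two reactions is the group on C7: difluoromethyl in one, 2-chlorophenyl in the other.

The reaction as drawn, here for the difluoromethyl member, is `CO[C:8]([CH:3]=[CH2:2])=[CH2:1].FC(F)[CH:7]=[O:9]>>CO[C:8]1=[CH:3][CH2:2][O:9][C@@H:7](C(F)F)[CH2:1]1`. The 2-chlorophenyl member has the same atoms reacting. Two bonds form, C1-C7 and C2-O9, and a six-membered ring closes that holds O9, C2, C3, C8, C1 and C7. C7-O9 drops to a single bond, C8-C3 rises to a double bond, C1-C8 drops to a single bond, and C3-C2 drops to a single bond. The varied group stands directly on C7, an atom that gains a bond, and one atom from O9, where the other new bond ends.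

What does a change on C7 do to the barrier? How long are the two new bonds at the transition state, and how evenly do they come into being? Where does each step end? For the energies, the level is ωB97M-V/def2-TZVP//B3LYP-D3(BJ)/def2-SVP in the gas phase, the energies are given in electronic energy and a barrier is counted from the separated molecules, unless something else is named. In the calculation, from the 2-chlorophenyl member to the difluoromethyl member the barrier in electronic energy above the separated molecules at ωB97M-V/def2-TZVP//B3LYP-D3(BJ)/def2-SVP in the gas phase goes down by 3.5 kcal/mol, from 19.2 kcal/mol to 15.7 kcal/mol.

Now the transition states, one bond at a time. The varied group sits on C7. The bond to ask about next is C1-C7, the new bond at that atom. What length does it have in each member? C1-C7 at the transition state of the difluoromethyl member, 1.91 Å, is shorter than that bond at the transition state of the 2-chlorophenyl member, 1.98 Å.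

The other new bond joins C2 to O9, the oxygen bonded to C7. What length does C2-O9 have in each member? C2-O9 at the transition state of the 2-chlorophenyl member, 2.06 Å, is shorter than that bond at the transition state of the difluoromethyl member, 2.26 Å.

In what comes next, by bond order is meant the Wiberg bond order in the IAO basis, at B3LYP-D3(BJ)/def2-SVP. Which of the two new bonds has come further in each member? C1-C7 is further along than C2-O9 at the transition state of the difluoromethyl member, and at the transition state of the 2-chlorophenyl member, C2-O9 is less advanced than C1-C7.

How evenly do the two bonds change? The synchronicity at the transition state of the 2-chlorophenyl member, 0.79, is larger than that at the transition state of the difluoromethyl member, 0.61. How much of the whole change is done at the saddle point? The two forming bonds have made 39% of their change in bond order on average at the transition state of the difluoromethyl member, and the transition state of the difluoromethyl member is early. For the other member, the two forming bonds have made 44% of their change in bond order on average at the transition state of the 2-chlorophenyl member, and the transition state of the 2-chlorophenyl member is central.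

Where does each step end once the ring has closed? As computed, the reaction energy in electronic energy between the separate, relaxed molecules of the two sides at ωB97M-V/def2-TZVP//B3LYP-D3(BJ)/def2-SVP in the gas phase for the difluoromethyl member, -34.4 kcal/mol, is lower than that for the 2-chlorophenyl member, -27.1 kcal/mol.

Does the barrier go along with the C1-C7 distance at the transition state here?

In this pair the lower barrier in electronic energy above the separated molecules at ωB97M-V/def2-TZVP//B3LYP-D3(BJ)/def2-SVP in the gas phase goes with the shorter C1-C7 distance at the transition state.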